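How far along its path does the saddle point of this step lie, and does the step go with the others of its class?

Let us begin at the reactant end of the path, before any bond has started to change. The whole step as drawn is `C[C:5]1=[CH:3][CH2:4][S:9](=O)(=O)[CH2:2]1>>C[C:5]([CH:3]=[CH2:4])=[CH2:2].O=[S:9]=O`. As drawn, from left to right, this step is a cheletropic loss of sulfur dioxide from a 3-sulfolene to a diene.

Start with the reactant, `C[C:5]1=[CH:3][CH2:4][S:9](=O)(=O)[CH2:2]1`, and walk round its ring: S9 is bonded to C2, C2 to C5, C5 to C3, C3 to C4, and C4 back to S9. That is a ring of five atoms. S9 carries two oxygen atoms, each drawn with a double bond, and neither oxygen is among the atoms whose bonds change. C5 and C3 share the one carbon-carbon double bond of the ring. C5 bears the methyl group, and C3 bears one hydrogen. C2 and C4 are methylene groups, each bonded to S9. They differ in their neighbours: C2 stands next to C5, the carbon with the methyl group, and C4 stands next to C3, the carbon with the hydrogen. So the two carbons attached to sulfur are not alike as drawn.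

Now read across the arrow. C4-S9 breaks, and C2-S9 breaks. Those are the two bonds that break, and both end at S9, which leaves as `O=S=O` and keeps its two oxygen atoms. No pair of atoms that was apart in the reactant becomes bonded, and no hydrogen moves. The other changes lie in the carbon chain that remains. C4-C3 rises to a double bond. C5-C2 rises to a double bond. C3-C5 drops to a single bond. The four carbons C2, C5, C3 and C4 now make an open chain with a double bond at each end and a single bond in the middle, and that chain is the diene `[CH2:4]=[CH:3][C:5](=[CH2:2])C`. The methyl group stays on C5, an inner carbon of the chain, beside the methylene end C2.

What remains to ask is where, between these two ends of the path, the saddle point stands, and how this step stands among the others of its class.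

Energies are electronic, at B3LYP-D3(BJ)/def2-SVP in the gas phase, counted from the minimum at the reactant end of the path; how far a bond has come means the share made of its change in Wiberg bond order between the path's two ends. This step's barrier is 20.3 kcal/mol and its reaction energy +2.3 kcal/mol. The saddle point has C4-S9 at 2.45 Å (bond order 0.28) and C2-S9 at 2.17 Å (bond order 0.43). 54%: so far, on the mean, the two breaking bonds have come at the saddle point; over 408 steps of the class, computed alike, the median is 54%, and the middle eight tenths run from 50% to 58%: this step lies inside that span. Cut in two at their median reaction energy, +1.1 kcal/mol, these steps stand so: the half with the lower reaction energies has its saddle points at a median of 54%, the other half at 55%: within a point of each other: in this class the two halves do not part; this step is of the half with the higher reaction energies. The 87 classes computed alike, cut in three by their median reaction energies: in the most downhill third (-107.9 kcal/mol to -31.5 kcal/mol) the classes' saddle points lie at a median of 27%, in the middle third at 39%, in the third at the uphill end (-9.5 kcal/mol to +39.7 kcal/mol) at 51%; this step's class, at +1.1 kcal/mol, is of the last third; for related steps textbooks know this direction, the more downhill the earlier the saddle point, as the Hammond postulate. Within 4 points of the median of this step's class: there lie eight of ten or more of its steps, and so much a next step of the class has to allow for. For steps of this kind the more reliable ωB97M-V/def2-TZVP puts the barrier about 14 kcal/mol higher than B3LYP-D3(BJ)/def2-SVP does, which would make it about 34 kcal/mol for this step. For steps of this kind ωB97M-V/def2-TZVP puts the reaction energy about 13 kcal/mol higher than B3LYP-D3(BJ)/def2-SVP does, which would make it about +15 kcal/mol for this step. At ωB97M-V/def2-TZVP the median reaction energy for this step's class would be about +14 kcal/mol in place of +1.1 kcal/mol.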